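We begin where the forecaster began: the structures are on the board, the bonds that change are marked, the level and the medium are named, and the calculation's numbers stay out of sight. Let us write the step down in full, so that all of us are reading the same atoms: `C[Se:2]c1ccco1.C[C:5](=[O:7])[O:1][OH:3]>>C[Se@@:2](c1ccco1)=[O:3].C[C:5]([OH:7])=[O:1]`.

The step drawn here, read from left to right, is an oxidation of a selenide to the selenoxide by a peracid.

Partner A is `C[Se:2]c1ccco1`, which bears Se2, and partner B is `C[C:5](=[O:7])[O:1][OH:3]`, which bears O1, O3, H3, C5 and O7.

Let us walk along the drawing. Partner A carries Se2 between a methyl group and a furan ring. In partner B, O3 bears H3, O1 joins O3 to the carbon C5, and C5 carries O7 as its carbonyl oxygen. Reading from left to right, Se2-O3 forms and O3-O1 breaks. H3 moves from O3 to O7, so O3-H3 breaks and H3-O7 forms. On the acid side, O1-C5 rises to a double bond and C5-O7 drops to a single bond.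

What can a mind make of that with the structures alone? The forecaster reasoned that Se2 would be a soft and highly polarizable nucleophile. It reasoned that the lone pair on Se2 would attack O3 along the axis of the weak peroxide bond. The forecaster assumed that H3 would shift to O7 within the same step, so that the leaving group would depart as the neutral acid. The methyl group should add electron density to selenium, and the furan ring should withdraw little from it. The acyl group should make O3 a good electrophile and the acid a good leaving group. The forecaster concluded that these features would give a low barrier above the complex of the two partners. The forecaster expected this step to be strongly exothermic, so the transition state should be early. The forecaster expected the peroxide bond to be clearly stretched at that point. H3 should stay essentially on O3 there, with its bond to O3 only slightly elongated.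

Now we turn to the calculation, and we need a convention on the board: unless something else is named, an energy here is an enthalpy at ωB97X-D/def2-TZVP on geometries from B3LYP-D3(BJ)/def2-SVP in the gas phase, and a barrier is counted from the complex of the two partners. The calculation locates the transition state with a single imaginary frequency of 284i cm-1. Across the whole path we write down a reaction energy of -40.0 kcal/mol in enthalpy between the minima at the two ends of the path at ωB97X-D/def2-TZVP//B3LYP-D3(BJ)/def2-SVP in the gas phase.

And the climb? For that, the calculation has a barrier in enthalpy above the complex of the two partners at ωB97X-D/def2-TZVP//B3LYP-D3(BJ)/def2-SVP in the gas phase that comes to 19.7 kcal/mol. The blind forecast of 10.0 kcal/mol for the barrier in enthalpy above the complex of the two partners at ωB97X-D/def2-TZVP//B3LYP-D3(BJ)/def2-SVP in the gas phase was 9.7 kcal/mol too low.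

Let us go through the geometry bond by bond. Take the peroxide link, with O3-O1 measuring 1.43 Å at the reactant end of the path and then O3-O1 measuring 1.82 Å at the transition state. The forecast of 1.90 Å for O3-O1 was 0.08 Å too long, which counts as a hit.

Next comes H3, with O3-H3 measuring 0.99 Å at the reactant end of the path and then O3-H3 measuring 1.00 Å at the transition state. With this hydrogen in view, the forecast of 1.02 Å for O3-H3 was 0.02 Å too long, which counts as a hit.

For the bond growing onto selenium we write Se2-O3 measuring 2.23 Å and then Se2-O3 measuring 1.67 Å at the product end of the path. The bond that H3 is heading for shows H3-O7 measuring 1.68 Å at the transition state and then H3-O7 measuring 1.02 Å at the product end of the path.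

What is moving as the system crosses the top? In the imaginary mode the heavy atoms carry the motion: of the stretching of the four forming and breaking bonds in the imaginary mode, O3-O1 makes up 52%, and of the stretching of the four forming and breaking bonds in the imaginary mode, Se2-O3 makes up 45%. Of the stretching of the four forming and breaking bonds in the imaginary mode, O3-H3 makes up 0%.

We speak of electrons next, with one more convention: by bond order is meant the Wiberg bond order in the IAO basis, by charge the IAO charge, at B3LYP-D3(BJ)/def2-SVP.

Where does the charge go? Partner A has given up 0.44 e of charge at the transition state, and partner B has taken up 0.44 e of charge at the transition state. On selenium we set 0.24 e on Se2 at the reactant end of the path beside 0.57 e on Se2 at the transition state. For the oxygen in transit the pair is -0.34 e on O3 at the reactant end of the path and -0.48 e on O3 at the transition state. The oxygen that stays with the acid gives -0.16 e on O1 at the reactant end of the path and -0.34 e on O1 at the transition state.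

In the acyl part of partner B the optimised structure has a bond order of 1.30 for O1-C5 and a bond order of 1.60 for C5-O7.

How far has each changing bond come? O3-O1 has covered 47% of the way to its product bond order, and Se2-O3 has covered 37% of the way to its product bond order. On the hydrogen side, H3-O7 has covered 11% of the way to its product bond order, and O3-H3 has covered 7% of the way to its product bond order. On average the four forming and breaking bonds stand at 26% of their change in bond order. Along the path the bonds change in one stage. The blind forecast that the transition state would be early holds: this is an early transition state.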